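How far apart do two kinds of calculation put the barrier of this step, and what should I allow for on a next step of its class?

Let us begin with the drawing, where the reacting atoms carry labels: `FC(F)(F)[C:1]#[N+:7][O-:5].CC[C:3](C)=[CH2:8]>>CC[C@@:3]1(C)[C:1](C(F)(F)F)=[N:7][O:5][CH2:8]1`. As drawn, from left to right, this step is a 1,3-dipolar cycloaddition of a nitrile oxide to an alkene.

In the nitrile oxide, `[O-:5][N+:7]#[C:1]C(F)(F)F`, C1 carries a trifluoromethyl group and no hydrogen. C1 is triple-bonded to N7, and N7 is singly bonded to O5. N7 bears a formal positive charge and O5 a formal negative one, and O5 has no other neighbour. In the alkene, `[CH2:8]=[C:3](C)CC`, the double bond joins C3 to C8. C8 is a methylene end with two hydrogens and no other substituent. C3 has no hydrogen: it carries a methyl group and an ethyl group.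

Now take the changes one at a time. The carbon that holds the trifluoromethyl group meets the alkene carbon that holds the methyl and ethyl groups, and the new bond C1-C3 forms. The oxygen meets the methylene end, and the new bond O5-C8 forms. These two bonds are the ones that form, and no bond breaks. C1-N7 drops to a double bond, and C3-C8 drops to a single bond. The formal charges on N7 and O5 are gone from the drawn product.

The product, `CC[C@:3]1(C)[CH2:8][O:5][N:7]=[C:1]1C(F)(F)F`, has a new five-membered ring, running C1, C3, C8, O5, N7 and back to C1. The trifluoromethyl group stays on C1. C3 now has four carbon neighbours and is a stereocentre, drawn as one configuration.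

The geometries come from B3LYP-D3(BJ)/def2-SVP; the barriers, electronic energies in the gas phase, count from the separated molecules. -2.9 kcal/mol: by so much this step's barrier moves from M06-2X/def2-TZVP, 17.6 kcal/mol, to ωB97M-V/def2-TZVP, 14.7 kcal/mol. Over 1,453 steps of the class, computed alike, that change has a median of -3.1 kcal/mol; its middle eight tenths run from -3.7 kcal/mol to -2.2 kcal/mol: this step lies inside that span. In eight of ten or more of these steps the class's median, added to the barrier at M06-2X/def2-TZVP, gave the barrier at ωB97M-V/def2-TZVP to within 0.9 kcal/mol: on a next step of the class computed alike allow for that much. For this step the sum is 14.5 kcal/mol and the barrier at ωB97M-V/def2-TZVP 14.7 kcal/mol: 0.2 kcal/mol apart, within the allowance.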